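`O=[C:4]1[CH:6]=[C:1](C2CC2)[C@H:7]1F`

Fluorine and one hydrogen sit on C7, the saturated ring carbon of the reactant, and C7 is a stereocentre. A cyclopropyl group sits on its neighbour C1, an alkene carbon. The other neighbour of C7 is C4, the carbonyl carbon, and C6, which bears one hydrogen, links C4 to C1. The reactant, `O=C1C=C(C2CC2)[C@H]1F`, is thus a ketone whose carbonyl carbon belongs to a four-membered ring of carbon atoms with one double bond in the ring. The reaction opens this ring: `O=[C:4]1[CH:6]=[C:1](C2CC2)[C@H:7]1F>>O=[C:4]=[CH:6]/[C:1](C1CC1)=[CH:7]/F`. The C4-C7 bond breaks; it is the ring bond between the carbonyl carbon and the fluorine-bearing carbon. C4-C6 rises to a double bond, C1-C7 rises to a double bond, and C6-C1 drops to a single bond. No new bond joins atoms that were apart in the reactant. The product, `O=[C:4]=[CH:6]/[C:1](=[CH:7]/F)C1CC1`, is an open chain made of the four former ring carbons. At one end, C4 keeps its oxygen and is doubly bonded both to that oxygen and to C6, a cumulated arrangement, and C6 keeps its hydrogen. At the other end, C7 keeps its fluorine and its hydrogen and is now the terminal carbon of an alkene. The cyclopropyl group stays on C1, which is the branch point of the chain and is bonded to C6, C7 and that group. The stereocentre of the reactant is gone, and a stereogenic double bond stands at C7: as drawn, the fluorine lies on the side opposite C6 and on the same side as the cyclopropyl group.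

This reaction's class has a card, which rests on 42 reactions of our own computing; each is, as drawn, an electrocyclic ring opening of a cyclobutenone to a vinylketene, and has a path that joins its two ends; all of them are computed here along the path that forms the new stereogenic double bond in the (E) form, and have an alkyl group as their varied group. The level is ωB97M-V/def2-TZVP//B3LYP-D3(BJ)/def2-SVP in the gas phase, the energies are electronic, and a barrier counts from the minimum at the reactant end of the path. Eight of ten barriers of the card lie between 25.0 kcal/mol and 33.3 kcal/mol; the median is 29.1 kcal/mol. The card's test on itself: each member is left out in turn and given the median of the others; the mean absolute error is 2.5 kcal/mol, and 48% of the estimates lie within two kcal/mol. This reaction's own estimate, made without it, is 29.1 kcal/mol. Its calculated barrier is 25.1 kcal/mol. Against the card's middle eight tenths this barrier lies at the span's lower edge. The estimate came out 4.0 kcal/mol too high, a miss larger than the card's mean error of 2.5 kcal/mol. At the saddle point, for C4-C7 the card's middle eight tenths run from 2.09 Å to 2.19 Å, the card's estimate is 2.12 Å, the calculated length 2.09 Å. By how far its bonds have changed, this is a central transition state.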